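`c1cnc(NS(=O)(=O)c2ccc(c(C#N)c2)O[c:4]2ccc([cH:8][c:6]2-[c:7]2[cH:2]cn[n:5]2[CH3:3])OC(F)(F)F)s1` is compound P. Start at the thiazole, step across the sulfonamide group to the benzene ring with the nitrile, go over the ether link, and you land on the ring with the trifluoromethoxy group, where C7-C6 hangs a pyrazole. The neural network potential OrbMol v2 yielded energies and coordinates. For each axis, my habit is to tally what sits on the flanking atoms before touching any energy. Around C7-C6 of compound P, C2 bears a hydrogen, N5 bears a methyl group, C8 bears a hydrogen and C4 bears an ether oxygen. In the flat form of compound P N5 lines up with C8, and C2 with C4.

`[O:10](CC(F)(F)F)[c:9]1[c:16](-[c:13]2[c:17](cc3C(CC(=O)N(c3[cH:11]2)CC)(C)C)[CH3:14])[cH:15]c(cc1)CCC(O)=O` is compound Q. Start at the ethyl group on the lactam nitrogen, go round the lactam past the carbonyl and the carbon with its pair of methyl groups, and enter the fused benzene ring. From there C13-C16 leads to another benzene ring, which carries a propanoic acid chain and a trifluoroethoxy group. Next to the axis of compound Q, C9 bears an ether oxygen, C15 bears a hydrogen, C17 bears a methyl group and C11 bears a hydrogen. Going through the plane brings C17 of compound Q past C15 and C11 past C9. A turn about C9-O10 of compound Q comes with the motion.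

`c1c(OCc2cc[c:20](OCC)[c:19](-[n:24]3[c:18](cc[c:25]3C)[CH3:23])[cH:22]2)cc2c(c1)[C@@H](CO2)CC(O)=O` is compound R. Begin at the acetic acid arm on the dihydrobenzofuran, leave the benzene part of that bicycle through the oxymethylene link, and reach a separate benzene ring. N24-C19 ties this ring to a pyrrole. Of the four atoms beside the axis of compound R, C25 bears a methyl group, C18 bears a methyl group, C22 bears a hydrogen and C20 bears an ether oxygen. Going through the plane brings C18 of compound R past C22 and C25 past C20.

In each the step is a rotation about the bond that joins two aromatic rings, through the flat form. That gives me one question to carry across all of these drawings, with the tally beside each axis in hand. The potential was built to copy ωB97M-V in def2-TZVPD. How do the barriers rank?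

The scale is gas-phase electronic energy, from the first minimum. The calculation shows a climb of 5.8 kcal/mol to the saddle point for compound P, followed by a 13.4 kcal/mol barrier for compound Q. Last on my page comes a climb of 27.4 kcal/mol to the saddle point for compound R. One starting conformer of each molecule was followed. Now the geometry, molecule by molecule. The twist about C7-C6 of compound P reads 1° at the top, against about 50° at the outset and about 55° at the finish. At the top, where N5 of compound P meets C8, H3···H8 is down to 2.05 Å. The twist of one ring against the other of compound Q moves from about 65° through 3° at the top to about 55°. Where C17 of compound Q passes C15, H14···H15 closes to 1.91 Å at the top. The twist of one ring against the other of compound R goes from about 70° at the outset to 3° at the top and to about 70° at the finish. Where C18 of compound R passes C22, the nearest approach is H23···H22 at 1.81 Å. The barriers rise in the order compound P, compound Q, compound R. The step of compound P ends 1.1 kcal/mol above its start. The molecules differ in more than the groups beside the axis. End minus start of compound Q comes to 0.2 kcal/mol, and the two count as level. The end of compound R lies at 0.0 kcal/mol against the start, which counts as level. A single transition state was found in each molecule, and more may exist.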